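`C[C:7](C)([C:3]#[CH:4])[O:9][S@@:5](=O)c1cccc(Cl)c1`

The ring in which the bonds change has five atoms, C7, C3, C4, S5 and O9, and it can be traced in the reaction as drawn, `C[C:7](C)([C:3]#[CH:4])[O:9][S@@:5](=O)c1cccc(Cl)c1>>C[C:7](C)=[C:3]=[CH:4][S:5](=O)(c1cccc(Cl)c1)=[O:9]`. As drawn, from left to right, this step is a [2,3] rearrangement of a propargyl sulfinate to an allenyl sulfone. In the reactant, C7 carries two methyl groups, O9 and the alkyne carbon C3, whose triple bond runs to the terminal carbon C4. O9 is bonded to S5, which also bears a second oxygen and a chlorine-substituted benzene ring. In the product, S5 is bonded to C4 and to both oxygens, and C7, C3 and C4 form an allene with two methyl groups on C7. The new bond C4-S5 forms and C7-O9 breaks. C3-C7 rises to a double bond, O9-S5 gains double-bond character, and C4-C3 drops to a double bond. Which of the two bonds, the one to sulfur or the one to oxygen, changes sooner along the path? Do they change in a single event, or does an intermediate lie between them? Where between reactant and product does the transition state lie? How does charge shift on O9 and S5?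

The charges are IAO charges and the bond orders are of Wiberg's kind, in the IAO basis, at B3LYP-D3(BJ)/def2-SVP. The saddle point shows lengths of 2.39 Å for C4-S5 and 1.94 Å for C7-O9 at the transition state. The two ends of the path have C7-O9 at 1.45 Å at the reactant end of the path and C4-S5 at 1.80 Å at the product end of the path. In bond order, the saddle point has C4-S5 with a bond order of 0.26 at the transition state and C7-O9 with a bond order of 0.41. How far has each bond travelled? C4-S5 has made 35% of its change in bond order, and C7-O9 has made 54% of its change in bond order. Along the path C4-S5 lags behind C7-O9. Along the path the bonds change in one stage. The two forming and breaking bonds have made 45% of their change in bond order on average at the transition state, and this is a central transition state. What of the remaining ring bonds? The structure has C4-C3 with a bond order of 2.44 at the transition state, C3-C7 with a bond order of 1.30 and O9-S5 with a bond order of 0.97. The ring oxygen carries -0.57 e on O9 at the reactant end of the path and then -0.74 e on O9 at the transition state. The sulfur atom carries 1.24 e on S5 at the reactant end of the path and then 1.47 e on S5 at the transition state.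

How high is the climb to this point? Unless something else is named, an energy here is an electronic energy at ωB97M-V/def2-TZVP on geometries from B3LYP-D3(BJ)/def2-SVP in the gas phase and a barrier is counted from the reactant at its lowest located minimum. The calculation gives a barrier of 30.3 kcal/mol above the reactant at its lowest located minimum, in electronic energy at ωB97M-V/def2-TZVP//B3LYP-D3(BJ)/def2-SVP in the gas phase. Where does the step end? The step as a whole comes with a reaction energy that comes to -13.3 kcal/mol between the reactant and the product, each at its lowest located minimum, in electronic energy at ωB97M-V/def2-TZVP//B3LYP-D3(BJ)/def2-SVP in the gas phase.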